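`C[N+:9](C)([CH2:6][CH3:5])[CH-:8]C#N`

What sits on the reacting atoms? N9 carries a formal positive charge and four carbon groups: two methyl groups, an ethyl group joined through C6, and C8. C8 carries the formal negative charge and the cyano group. Written out with labels, the step is `C[N+:9](C)([CH2:6][CH3:5])[CH-:8]C#N>>[CH2:5]=[CH2:6].C[N:9](C)[CH2:8]C#N`.

As drawn, from left to right, this step is an alpha',beta elimination of a free ammonium ylide over five centres, the ylide carbon taking the beta hydrogen, giving an alkene and a tertiary amine.

What has to change? H5-C8 forms, H5-C5 breaks, and C6-N9 breaks. C5-C6 rises to a double bond. By bond order is meant the Wiberg bond order in the IAO basis, by charge the IAO charge, at B3LYP-D3(BJ)/def2-SVP.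

What should the cyano group on C8 do? From the structures one would expect it to spread the negative charge of C8 and to make that carbon a weaker base. The forecaster reasoned that the reactant would then be a comfortable minimum. The forecaster judged the barrier from the contest between that stabilised carbanion and the push toward two neutral molecules. The hydrogen in flight was expected close to midway between C5 and C8, since the weaker base should delay the end of the transfer. The forecaster expected H5-C5 to be further along in bond order than H5-C8. The forming bond should still be long and only partly made.

Where does the hydrogen stand at the saddle point? The optimised structure has a single imaginary frequency of 515i cm-1 and shows lengths of 1.60 Å for H5-C8 and 1.25 Å for H5-C5 and 2.19 Å for C6-N9 at the transition state. The forecast of 1.42 Å for H5-C8 was 0.18 Å too short. The forecast of 1.38 Å for H5-C5 was 0.13 Å too long.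

How far has each bond come? The two bonds to the moving hydrogen show an H5-C8 bond order of 0.29 and an H5-C5 bond order of 0.62. H5-C8 has covered 31% of the way to its product bond order, and H5-C5 has covered 34% of the way to its product bond order. The blind forecast that H5-C5 would be further along than H5-C8 at the transition state does not hold: H5-C5 and H5-C8 are about equally far along at the transition state. Along the path H5-C5 and H5-C8 change together.

What of the bond to nitrogen? The calculation finds a C6-N9 bond order of 0.35 at the transition state, and C6-N9 has covered 61% of the way to its product bond order. C6-N9 is further along than H5-C5 at the transition state. Between the two carbons of the ethyl group stands a C5-C6 bond order of 1.33 at the transition state.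

Where does this place the saddle point on the path? The path has a single stage, and this is a central transition state.

What happens at the two charged centres on the way there? For the carbon that takes the hydrogen, the calculation has C8 with a charge of -0.47 e at the reactant end of the path and C8 with a charge of -0.25 e at the transition state. The nitrogen appears as N9 with a charge of 0.09 e at the reactant end of the path and N9 with a charge of -0.05 e at the transition state.

How high is the climb? The level is ωB97M-V/def2-TZVP//B3LYP-D3(BJ)/def2-SVP in the gas phase and the energies are given in electronic energy, unless something else is named; a barrier is counted from the minimum at the reactant end of the path. In the calculation, with the saddle point and the minima on both sides kept as optimised at B3LYP-D3(BJ)/def2-SVP, the barrier in electronic energy above the minimum at the reactant end of the path in the gas phase comes to 15.5 kcal/mol at B3LYP-D3(BJ)/def2-SVP, 16.9 kcal/mol at B3LYP-D3(BJ)/6-31G(d), 17.4 kcal/mol at PBE0-D3(BJ)/def2-SVP, 24.0 kcal/mol at ωB97X-D/def2-TZVP and 26.0 kcal/mol at ωB97M-V/def2-TZVP. The blind forecast of 27.0 kcal/mol for the barrier in electronic energy above the minimum at the reactant end of the path at ωB97M-V/def2-TZVP//B3LYP-D3(BJ)/def2-SVP in the gas phase was 1.0 kcal/mol too high, which counts as a hit.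

Where does the step end? The path closes with a reaction energy of -16.8 kcal/mol in electronic energy between the minima at the two ends of the path at ωB97M-V/def2-TZVP//B3LYP-D3(BJ)/def2-SVP in the gas phase.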